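`C[S:3]c1ccccc1Cl.C1CC1[C:5](=[O:6])[O:8][OH:1]`

The question is where along its path the saddle point of this step lies, and how that position stands among the steps of its class and beside the reaction energy.

As drawn, the sulfur S3 of `C[S:3]c1ccccc1Cl` carries two groups: a methyl group and a benzene ring. That ring bears a chlorine on the carbon next to the one bonded to S3. In `[O:6]=[C:5]([O:8][OH:1])C1CC1` the carbon C5 carries a cyclopropyl group, the doubly bonded oxygen O6 and the singly bonded oxygen O8. O8 is bonded on to O1, and O1 bears the hydrogen H1, its only other neighbour. The cyclopropyl group is a three-membered ring of carbons. The whole reaction, with the reacting atoms labelled, is `C[S:3]c1ccccc1Cl.C1CC1[C:5](=[O:6])[O:8][OH:1]>>C[S@:3](c1ccccc1Cl)=[O:1].C1CC1[C:5]([OH:6])=[O:8]`. As drawn, from left to right, this step is an oxidation of a sulfide or thiophene at sulfur by a peracid.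

Now the two sides can be compared atom by atom. On the right, the product `C[S@@:3](=[O:1])c1ccccc1Cl` has O1 doubly bonded to S3, and it is drawn with a defined configuration at that sulfur. S3-O1 forms. S3 keeps its methyl group and its chlorinated ring. The other product is `[O:8]=[C:5]([OH:6])C1CC1`, and the former H1 stands on O6 there. H1-O6 forms, and O1-H1 breaks. O1 is bonded to O8 on the left and to S3 on the right, which means that O1-O8 breaks. Two bonds form and two break, then, between the named atoms of the two partners.

The bonds around C5 change as well, and the two oxygens on that carbon exchange their roles. O8-C5 rises to a double bond. C5-O6 drops to a single bond. The cyclopropyl group stays on C5 throughout, and the chlorine stays on its ring. All six of these bond changes belong to the same step, which starts from the two partners and ends in the two products.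

Energies are electronic, at B3LYP-D3(BJ)/def2-SVP in the gas phase, counted from the complex of the two partners; how far a bond has come means the share made of its change in Wiberg bond order between the path's two ends. 13.2 kcal/mol up to the saddle point, -39.3 kcal/mol from end to end of the path. The saddle point has S3-O1 at 2.14 Å (bond order 0.45), H1-O6 at 1.66 Å (bond order 0.14), O1-H1 at 1.01 Å (bond order 0.72) and O1-O8 at 1.84 Å (bond order 0.50). On the mean the four forming and breaking bonds have come 27% of their way at the saddle point; the 74 steps of its class computed alike show a median of 26%, eight of ten between 22% and 32%: this step lies inside that span. These steps split at their median reaction energy, -41.7 kcal/mol: the more downhill half has its saddle points at a median of 24%, the other half at 28%: in this class the bonds have come less far at the saddle points of the more downhill steps; this step is of the less downhill half. Three classes computed alike, in the order of their median reaction energies, each with that median and with the median of how far the bonds have come at its saddle points: this step's class, 74 steps: -41.7 kcal/mol, 26%; a Chapman rearrangement, 111 steps: -18.7 kcal/mol, 46%; a ring opening of an aziridine to an azomethine ylide, 51 steps: -1.2 kcal/mol, 58%. In this step's class the bonds have come within 6 points of the class's median in eight of ten or more of the steps: so much to allow for on a next step of the class; less far the more downhill that next step is. The def2-SVP basis is too small for the bonds of oxidised sulfur. This step's reaction energy is better taken from ωB97M-V/def2-TZVP, which on the same geometries gives -49.5 kcal/mol. At ωB97M-V/def2-TZVP the median reaction energy for this step's class would be about -52 kcal/mol in place of -41.7 kcal/mol. At ωB97M-V/def2-TZVP the median reaction energy for the ring opening of an aziridine to an azomethine ylide would be about +7 kcal/mol in place of -1.2 kcal/mol, so over half of the steps counted for it are uphill, not downhill.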